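Question: in `[CH:4]#[N+:7][NH-:6].CO/[CH:9]=[CH:5]/C>>CO[C@H:9]1[NH:6][N:7]=[CH:4][C@@H:5]1C`, with C4-C5 and N6-C9 as the bonds to be made, which bonds are made and broken, and what sits at each reacting atom?

As drawn, from left to right, this step is a 1,3-dipolar cycloaddition of a nitrile imine to an alkene.

Two bonds form, C4-C5 and N6-C9, and no bond breaks: the two molecules add into one. The left-hand molecule, `[CH:4]#[N+:7][NH-:6]`, is a chain of three heavy atoms, C4, N7 and N6. C4 is a terminal carbon that bears one hydrogen and is triple-bonded to N7. N7 carries the formal positive charge and is joined by a single bond to N6, which carries the formal negative charge and one hydrogen. The right-hand molecule, `C/[CH:5]=[CH:9]/OC`, holds the double bond C5-C9. C9 bears the methoxy group and one hydrogen, C5 bears the methyl group and one hydrogen, and the two groups are drawn trans across that double bond.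

C4 and N6 are the two ends of the chain, and they are the atoms that bond to the alkene: C4 to C5, the carbon with the methyl group, and N6 to C9, the carbon with the methoxy group. C4-N7 drops to a double bond, and C5-C9 drops to a single bond. At the saddle point the reacting atoms C4, N7, N6, C9 and C5 form a ring of five atoms.

The product, `CO[C@H:9]1[NH:6][N:7]=[CH:4][C@@H:5]1C`, is a five-membered ring with no formal charges. C9 now bears the methoxy group and N6, C5 bears the methyl group and C4, and both are stereocentres as drawn.

Gas phase, electronic energies, barriers from the separated molecules; the geometries come from B3LYP-D3(BJ)/def2-SVP.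

From B3LYP/def2-SVP to B3LYP-D3(BJ)/def2-SVP this step's barrier goes from 12.8 kcal/mol to 6.6 kcal/mol: by -6.2 kcal/mol.

Its class, 173 steps computed alike, has a median of -6.6 kcal/mol for that change, with eight of ten from -7.9 kcal/mol to -5.7 kcal/mol: this step lies inside that span.

Add the class's median to a barrier at B3LYP/def2-SVP: in eight of ten or more of these steps the sum lay within 1.3 kcal/mol of the barrier at B3LYP-D3(BJ)/def2-SVP; on a next step of the class allow for as much.

For this step too the sum came within the allowance: 6.2 kcal/mol, 0.4 kcal/mol from its barrier at B3LYP-D3(BJ)/def2-SVP.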